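Which groups sit on the reacting atoms can be read from the drawing: `C/[N:6]=[N+:3](\C)[N-:9]C(=O)C(F)(F)F.C[C:2]([N+](=O)[O-])=[CH2:7]>>C[N:6]1[N:3](C)[N:9](C(=O)C(F)(F)F)[CH2:7][C@@:2]1(C)[N+](=O)[O-]`.

The step drawn here, read from left to right, is a 1,3-dipolar cycloaddition of an azimine to an alkene.

What does the azimine carry? Its chain of three nitrogens runs N6, N3, N9. N6 is an end atom with a methyl group, and it is double-bonded to N3. The middle atom N3 holds a second methyl group and a formal positive charge. N9, the other end atom, holds a formal negative charge and a trifluoroacetyl group, attached through the carbonyl carbon.

What does the alkene carry? C2 bears a methyl group and a nitro group, the latter joined through its nitrogen. C7 is a methylene end with two hydrogens, double-bonded to C2.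

Which atoms are joined? The drawing pairs N6 with C2 and N9 with C7. N6-C2 forms, and N9-C7 forms: two bonds form in the same step. N6-N3 drops to a single bond, and C2-C7 drops to a single bond.

What does the product look like? It is a five-membered ring of three nitrogens and two carbons, in the order N6, N3, N9, C7, C2. N3 and N9 carry no formal charge there. C2 is a stereocentre, drawn as one configuration, with N6, C7, the methyl group and the nitro group as its four neighbours.

Every barrier is taken from the separated molecules; the structures are the gas-phase ones throughout, and a solvent model is laid on them in single-point calculations; the level is B3LYP-D3(BJ)/def2-SVP throughout, and the kind of energy is electronic. The transition state computed for this step is the exo one. The barrier of this step is 3.8 kcal/mol in a conductor-like polarizable continuum model of acetonitrile, 3.1 kcal/mol in the SMD (solvation model based on density) continuum model of acetonitrile, and the shift is -0.7 kcal/mol. Taking the 224 counted steps of the class together, the barrier shifts by a median of -0.7 kcal/mol, in eight of ten steps by -1.2 kcal/mol to -0.3 kcal/mol; this step is one of the counted; it lies within that span. Where a further step of this class comes in, the class's rule gives that step's barrier in the SMD model of acetonitrile as the one in the conductor-like model of acetonitrile less 0.7 kcal/mol, the margin being 0.5 kcal/mol, the farthest that the span runs from its median; such a margin leaves each model's own error aside; more than half of the median shift is margin here (0.5 kcal/mol of 0.7 kcal/mol): the direction carries to a further step, the size much less so. For the step at hand, 3.8 kcal/mol less 0.7 kcal/mol gives 3.1 kcal/mol, the very value computed in the SMD model of acetonitrile, to the tenth; with nothing taken off the gap would be 0.7 kcal/mol. On the same geometries the more reliable ωB97M-V/def2-TZVP puts this step's gas-phase barrier 9.2 kcal/mol higher than B3LYP-D3(BJ)/def2-SVP does.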